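Notes to self, starting at the reactant end of the path, where every bond is still as drawn. The step: `C=[C:2]1[O:6][C:7](=O)[C@@:1]1(C)c1ccccn1>>C=[C:2]=[C:1](C)c1ccccn1.O=[C:7]=[O:6]`.

As drawn, from left to right, this step is a loss of carbon dioxide from a 4-alkylidene beta-lactone to an allene.

Read the left side first. The ring in `C=[C:2]1[O:6][C:7](=O)[C@@:1]1(C)c1ccccn1` is four-membered. Going round it, the atoms are C1, C2, O6 and C7. C2 carries the exocyclic methylene group and is joined to O6. C7 is the carbonyl carbon, with its second oxygen outside the ring, and it links O6 back to C1. C1 is the quaternary stereocentre: besides its two ring neighbours it holds a methyl group and a pyridine ring, attached through the carbon next to the ring nitrogen.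

Now the right side. Carbon dioxide, `O=[C:7]=[O:6]`, contains C7, O6 and the carbonyl oxygen. The other product, `C=[C:2]=[C:1](C)c1ccccn1`, contains C1, C2 and the methylene carbon in a chain of two double bonds, with the methyl group and the pyridine ring still on C1. Comparing the two sides, two ring bonds break: C1-C7 and O6-C2. C1-C2 rises to a double bond. C7-O6 rises to a double bond as well. The pyridine ring looks the same on both sides, and C1 is no longer a stereocentre on the right.

Conventions for everything below: barriers are counted from the minimum at the reactant end of the path; unless something else is named they are given in electronic energy, in the gas phase, at B3LYP-D3(BJ)/def2-SVP. Also, by bond order is meant the Wiberg bond order in the IAO basis, by charge the IAO charge.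

The drawing leaves the timing open. Do C1-C7 and O6-C2 change together, or one after the other? Along the path C1-C7 lags behind O6-C2. Along the path the bonds change in one stage.

Take the two breaking bonds on the climb, C1-C7 and O6-C2.

At 49% of the stretch of the path in which the bonds change the electronic energy at B3LYP-D3(BJ)/def2-SVP in the gas phase is 43.3 kcal/mol above the minimum at the reactant end of the path, with C1-C7 at 1.77 Å (bond order 0.61), O6-C2 at 2.00 Å (0.41).

Where does the transition state lie? The transition state lies at 58% of the stretch of the path in which the bonds change. For the height of that saddle point, the calculation gives a barrier in electronic energy above the minimum at the reactant end of the path at B3LYP-D3(BJ)/def2-SVP in the gas phase that comes to 45.6 kcal/mol. Beside it stands a barrier in electronic energy above the minimum at the reactant end of the path at ωB97M-V/def2-TZVP//B3LYP-D3(BJ)/def2-SVP in the gas phase that comes to 49.6 kcal/mol.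

And how far have the breaking bonds gone at the saddle point, counted in bond order? The two breaking bonds have made 61% of their change in bond order at the transition state, on average: by that measure (under 40% early, over 60% late) it is late; where it lies on the way, in per cent of the stretch, is another measure.

Then C1-C7 and O6-C2 once more, on the far side of the saddle point.

At 96% of the stretch of the path in which the bonds change the electronic energy at B3LYP-D3(BJ)/def2-SVP in the gas phase is 21.0 kcal/mol above the minimum at the reactant end of the path, with C1-C7 at 2.22 Å (bond order 0.09), O6-C2 at 2.31 Å (0.02). At 96% of that stretch the path is not yet at its end: the energy there lies 28.6 kcal/mol above the minimum at the product end of the path. The step has a -7.6 kcal/mol reaction energy in electronic energy between the minima at the two ends of the path at B3LYP-D3(BJ)/def2-SVP in the gas phase.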